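Which groups sit on or next to the reacting atoms of `CC(C)[C:6](/[CH:8]=[CH:2]\[CH:9]=[CH2:7])=[C:3]=O>>CC(C)[C:6]1=[CH:8][CH:2]=[CH:9][CH2:7][C:3]1=O`?

As drawn, from left to right, this step is a six-electron ring closure of a dienylketene to a cyclohexa-2,4-dienone.

What stands at the two ends of the reactant? Its chain runs through six carbons, from C3 to C7. At one end is the ketene unit: C3 bears the oxygen through a double bond, is doubly bonded to C6 and carries no hydrogen. C6 bears the isopropyl group, the one substituent on the chain, and is singly bonded to C8. At the other end, C7 is a terminal methylene, doubly bonded to C9.

What lies between those ends? C8, C2 and C9 each bear one hydrogen. C8 and C2 share a double bond, drawn cis, with C6 on C8 and C9 on C2 standing on the same side of it. C2 and C9 are joined by a single bond.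

Which sigma bond is new? C3-C7 forms, joining the ketene carbon to the methylene end of the chain. No bond breaks.

What becomes of the other bonds along the chain? C3-C6, C8-C2 and C9-C7 each drop to a single bond. C6-C8 and C2-C9 each rise to a double bond.

What is new in the product? It holds a six-membered ring made only of carbon. C3 is now a ring ketone carbon, bonded to C6 and C7. C7 is a methylene inside the ring, and C6 still bears the isopropyl group.

Barriers from the reactant at its lowest located minimum, in electronic energy, in the gas phase, on geometries optimised at B3LYP-D3(BJ)/def2-SVP.

+1.1 kcal/mol: by so much this step's barrier moves from B3LYP-D3(BJ)/def2-SVP, 10.4 kcal/mol, to B3LYP-D3(BJ)/def2-TZVP, 11.5 kcal/mol. The 63 steps of its class computed alike show +1.3 kcal/mol in the median for that change, eight of ten between +0.9 kcal/mol and +1.7 kcal/mol: this step lies inside that span. Add the class's median to a barrier at B3LYP-D3(BJ)/def2-SVP: in eight of ten or more of these steps the sum lay within 0.4 kcal/mol of the barrier at B3LYP-D3(BJ)/def2-TZVP; on a next step of the class allow for as much. For this step too the sum came within the allowance: 11.7 kcal/mol, 0.2 kcal/mol from its barrier at B3LYP-D3(BJ)/def2-TZVP.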